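`CS/[CH:4]=[CH:2]/[CH:5]=[CH2:9].CCOC(=O)[C:7]#[CH:3]`

Let us start with what is drawn on the board. A methylthio group sits on C4, at one end of the chain C4, C2, C5, C9, and the other end, C9, is a methylene end. On the alkyne an ethyl ester group sits on C7, while C3 carries only a hydrogen. Here is the step as drawn: `CS/[CH:4]=[CH:2]/[CH:5]=[CH2:9].CCOC(=O)[C:7]#[CH:3]>>CCOC(=O)[C:7]1=[CH:3][C@@H:4](SC)[CH:2]=[CH:5][CH2:9]1`.

We read across the arrow. C9-C7 forms and C4-C3 forms, so the two ends of the chain are tied to the two alkyne carbons and the product holds a six-membered ring. C5-C2 rises to a double bond. C9-C5 drops to a single bond, and C2-C4 drops to a single bond. The triple bond of the alkyne is drawn as a double bond in the product, with the ester group still on C7.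

As drawn, from left to right, this step is a Diels-Alder reaction with an alkyne as the dienophile. Turning an acyl group about its bond to the alkyne carbon can give more than one saddle point, and only one of them is given here, so its barrier is not shown to be the lowest; in a check of twelve reactions of ester and ketone alkynes (b3lyp-d3bj with def2-svp, three starts each, one group turned) two or three were found, the next about as high as the lowest on ten.

We have a saddle point and the minima on both sides, all optimised at B3LYP-D3(BJ)/def2-SVP, and every other level we take up is a single point on those geometries. How high is the barrier at the geometry's own level? How far does that number differ from level to level, and what becomes of the reaction energy?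

Let us fix our terms: unless the sentence names something else, read every energy as electronic energy at B3LYP-D3(BJ)/def2-SVP in the gas phase and every barrier as measured from the separated molecules. For the climb to the saddle point, the calculation gives an 11.6 kcal/mol barrier at B3LYP-D3(BJ)/def2-SVP in the gas phase, in electronic energy, above the separated molecules. Across the whole step we have a reaction energy of -74.3 kcal/mol at B3LYP-D3(BJ)/def2-SVP in the gas phase, in electronic energy, between the separate, relaxed molecules of the two sides.

Now we keep the functional and change the basis set. This single point gives a 14.7 kcal/mol barrier at B3LYP-D3(BJ)/def2-TZVP//B3LYP-D3(BJ)/def2-SVP in the gas phase, in electronic energy, above the separated molecules. Set beside the number we began with, going from B3LYP-D3(BJ)/def2-SVP to B3LYP-D3(BJ)/def2-TZVP//B3LYP-D3(BJ)/def2-SVP, in electronic energy in the gas phase, raises the barrier, counted from the separated molecules, by 3.1 kcal/mol. For the two ends of the step we write down a reaction energy of -65.3 kcal/mol at B3LYP-D3(BJ)/def2-TZVP//B3LYP-D3(BJ)/def2-SVP in the gas phase, in electronic energy, between the separate, relaxed molecules of the two sides.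

Next we return to the basis set of the geometry and change the functional. Here the climb comes out as a 9.8 kcal/mol barrier at PBE0-D3(BJ)/def2-SVP//B3LYP-D3(BJ)/def2-SVP in the gas phase, in electronic energy, above the separated molecules. As for the shift, going from B3LYP-D3(BJ)/def2-SVP to PBE0-D3(BJ)/def2-SVP//B3LYP-D3(BJ)/def2-SVP, in electronic energy in the gas phase, lowers the barrier, counted from the separated molecules, by 1.8 kcal/mol. Between the two sides this level has a reaction energy of -84.3 kcal/mol at PBE0-D3(BJ)/def2-SVP//B3LYP-D3(BJ)/def2-SVP in the gas phase, in electronic energy, between the separate, relaxed molecules of the two sides.

One level remains, and it differs from the geometry's own in both functional and basis set. On the board we now add a 15.1 kcal/mol barrier at M06-2X/6-311+G(d,p)//B3LYP-D3(BJ)/def2-SVP in the gas phase, in electronic energy, above the separated molecules. Against our starting number, going from B3LYP-D3(BJ)/def2-SVP to M06-2X/6-311+G(d,p)//B3LYP-D3(BJ)/def2-SVP, in electronic energy in the gas phase, raises the barrier, counted from the separated molecules, by 3.5 kcal/mol. The last entry for the whole step is a reaction energy of -71.7 kcal/mol at M06-2X/6-311+G(d,p)//B3LYP-D3(BJ)/def2-SVP in the gas phase, in electronic energy, between the separate, relaxed molecules of the two sides.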